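Start with the drawings. Both dienes, `[CH2:6]=[CH:7][C:9](=[CH2:4])C` and `[CH2:6]=[CH:7][C:9](=[CH2:4])OC`, meet the same partner, `[CH2:3]=[CH:8][N+](=O)[O-]`, which carries its nitro group on C8. Two bonds form: C6-C3 and C4-C8. C7-C9 rises to a double bond while C6-C7, C4-C9 and C3-C8 drop to single bonds, and the ring that closes in the product has six members. The one thing changed is the group on C9: methyl in one member, methoxy in the other. C9 takes no new bond itself, but it sits directly next to C4, which does. C6 stands two bonds away from C9, on the other side of C7.

The forecaster reasoned that a methoxy group on C9 would be a strong lone-pair donor and would raise the diene's highest occupied orbital. It reasoned, mistakenly, that extra electron density would land on C6 for its bond to C3, though a donor on C9 in fact sends that density to C4. A methyl group on C9 should help far less. The forecaster concluded that the methoxy member would have the clearly lower barrier, and it guessed a size for the gap.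

Energies are given in electronic energy at ωB97M-V/def2-TZVP//B3LYP-D3(BJ)/def2-SVP in the gas phase, unless something else is named, and a barrier is counted from the separated molecules. The blind forecast that the methoxy member would have the lower barrier does not hold: the barrier in electronic energy above the separated molecules at ωB97M-V/def2-TZVP//B3LYP-D3(BJ)/def2-SVP in the gas phase for the methyl member, 15.1 kcal/mol, is lower than that for the methoxy member, 16.7 kcal/mol. On the size of the gap, the blind forecast of 3.0 kcal/mol for the gap by which the methoxy member would lie below the other, both barriers taken in electronic energy above the separated molecules at ωB97M-V/def2-TZVP//B3LYP-D3(BJ)/def2-SVP in the gas phase, came out 4.6 kcal/mol too large. Side by side, the barrier in electronic energy above the separated molecules at ωB97M-V/def2-TZVP//B3LYP-D3(BJ)/def2-SVP in the gas phase of the methoxy member lies 1.6 kcal/mol above that of the methyl member.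

Now the transition states, each with the reacting atoms in a ring of six atoms, endo in both members. The bond orders are of Wiberg's kind, in the IAO basis, at B3LYP-D3(BJ)/def2-SVP. The new bond beside the changed group is C4-C8. C4-C8 at the transition state of the methyl member, 2.44 Å, is longer than that bond at the transition state of the methoxy member, 2.40 Å. The other new bond, C6-C3, comes in when each member is read on its own. Take the methyl member: C6-C3 at the transition state of the methyl member, 2.12 Å, is shorter than C4-C8, 2.44 Å. At the transition state of the methyl member, C4-C8 is less advanced than C6-C3. Now the methoxy member: C6-C3 at the transition state of the methoxy member, 2.09 Å, is shorter than C4-C8, 2.40 Å. At the transition state of the methoxy member, C4-C8 is less advanced than C6-C3. Across the pair, the two members are about the same in the C6-C3 distance, the mean share of their change in bond order that the two forming bonds have made and the synchronicity, all at the transition state. As for the place of this point on the path, the transition state is early in both members.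

The step ends at the ring products, `CC1=CCC[C@@H]([N+](=O)[O-])C1` and `COC1=CCC[C@H]([N+](=O)[O-])C1`, and there the reaction energy in electronic energy between the separate, relaxed molecules of the two sides at ωB97M-V/def2-TZVP//B3LYP-D3(BJ)/def2-SVP in the gas phase for the methyl member, -51.3 kcal/mol, and that for the methoxy member, -51.1 kcal/mol, are about the same. Back to the barriers once more, the barrier in electronic energy above the separated molecules at B3LYP-D3(BJ)/def2-SVP in the gas phase for the methyl member, 7.2 kcal/mol, and that for the methoxy member, 8.0 kcal/mol, are about the same.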